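Which bonds have to be made, and which have to give way, in `CC(C)/[CH:1]=[S+:7]/[O-:5].FC(F)(F)C(F)(F)[CH:3]=[CH2:9]>>CC(C)[C@H:1]1[S:7][O:5][CH2:9][C@@H:3]1C(F)(F)C(F)(F)F`? Two bonds form, C1-C3 and O5-C9, and no atom leaves either molecule. As drawn, from left to right, this step is a 1,3-dipolar cycloaddition of a sulfine (a thiocarbonyl oxide) to an alkene. Take the two molecules in turn. What do you see in the sulfine `CC(C)/[CH:1]=[S+:7]/[O-:5]`? Its carbon, C1, bears one hydrogen and an isopropyl group and is double-bonded to S7. S7 carries a formal positive charge, and O5, singly bonded to S7, carries a formal negative charge. The drawing places the isopropyl group and O5 on opposite sides of the C1-S7 double bond. And the partner? The alkene `[CH2:9]=[CH:3]C(F)(F)C(F)(F)F` has its double bond between C3 and C9. C3 bears one hydrogen and a pentafluoroethyl group, while C9 is a methylene end with two hydrogens. Which end meets which? C1 bonds to C3, the carbon with the pentafluoroethyl group, and O5 bonds to C9, the methylene end. C1-S7 drops to a single bond, and C3-C9 drops to a single bond. The product `CC(C)[C@H:1]1[S:7][O:5][CH2:9][C@@H:3]1C(F)(F)C(F)(F)F` is a neutral five-membered ring of C1, S7, O5, C9 and C3, with the formal charges on S7 and O5 gone. C1 now bears the isopropyl group and C3 the pentafluoroethyl group, each with one hydrogen, and both carbons are drawn as stereocentres. At the transition state the reacting atoms form a ring of five atoms, and its shape is exo. Both barriers are electronic energies in the gas phase, counted from the separated molecules, on geometries from B3LYP-D3(BJ)/def2-SVP. This step's barrier reads 15.0 kcal/mol at B3LYP/def2-SVP and 5.9 kcal/mol at B3LYP-D3(BJ)/def2-SVP, a move by -9.1 kcal/mol. The class's own record, 423 steps computed alike: a median move of -10.3 kcal/mol, eight of ten from -12.4 kcal/mol to -8.1 kcal/mol: this step lies inside that span. What to allow for on a next step of this class computed alike: 2.2 kcal/mol around the barrier at B3LYP/def2-SVP with the class's median added, as in eight of ten or more of these steps. On this step itself 15.0 kcal/mol with the median added gives 4.7 kcal/mol, 1.2 kcal/mol from the 5.9 kcal/mol at B3LYP-D3(BJ)/def2-SVP: within that allowance. The def2-SVP basis is too small for the bonds of oxidised sulfur. B3LYP-D3(BJ)/def2-SVP puts this step's barrier too low: on the same geometries ωB97M-V/def2-TZVP gives 18.5 kcal/mol.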